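Notes to self on this pair, starting from the drawings. The nitrones `[CH2:3]=[N+:8]([O-:2])C1CC1` and `[CH2:3]=[N+:8]([O-:2])CC` both have N8 bonded to O2 and to the methylene carbon C3. The partner in both reactions is the nitroalkene `[CH2:7]=[C:9](C)[N+](=O)[O-]`, where C9 carries a methyl group and the nitro group and C7 is the methylene end of the double bond. C3-C9 and O2-C7 are the two bonds that form. The one change is the group on N8: cyclopropyl in one member, ethyl in the other. N8 forms no new bond itself, but it is bonded directly to C3 and O2, and each of those atoms forms one.

From the structures the forecaster expected the two barriers to be close. It reasoned that both groups were small and saturated, that neither would conjugate strongly with the nitrone, and that neither would alter the endo approach much. The forecaster thought the bent bonds of the cyclopropyl ring might donate weakly toward the nitrogen. That donation should make the nitrone marginally more reactive. It reasoned that the cyclopropyl carbon on nitrogen would also withdraw somewhat more through the bond framework than the methylene of ethyl, and that this would pull the other way. The forecaster concluded that these effects would largely cancel, and it expected the same barrier with a small gap.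

The energies now. What follows is electronic energy at ωB97M-V/def2-TZVP on geometries from B3LYP-D3(BJ)/def2-SVP in the gas phase wherever nothing else is named, with each barrier counted from the separated molecules. The blind forecast that the two barriers would come out about the same does not hold: the barrier in electronic energy above the separated molecules at ωB97M-V/def2-TZVP//B3LYP-D3(BJ)/def2-SVP in the gas phase for the ethyl member, 6.0 kcal/mol, is lower than that for the cyclopropyl member, 7.9 kcal/mol. Side by side, the barrier in electronic energy above the separated molecules at ωB97M-V/def2-TZVP//B3LYP-D3(BJ)/def2-SVP in the gas phase of the cyclopropyl member lies 1.9 kcal/mol above that of the ethyl member. On the size of that gap, the blind forecast of 0.5 kcal/mol for the gap between the two barriers in electronic energy above the separated molecules at ωB97M-V/def2-TZVP//B3LYP-D3(BJ)/def2-SVP in the gas phase came out 1.4 kcal/mol too small.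

Next come the transition states. The things to ask about are the two forming bonds and the charges on C3 and O2, the neighbours of N8. Charges are IAO charges and bond orders are Wiberg bond orders in the IAO basis, at B3LYP-D3(BJ)/def2-SVP. The two members are about the same in the mean share of their change in bond order that the two forming bonds have made, the charge on C3, the charge on O2, the charge on C9, the charge on C7 and the synchronicity, all at the transition state. As for the position along the path, the transition state is central in both members.

The step ends at the products `C[C@@]1([N+](=O)[O-])CON(C2CC2)C1` and `CCN1C[C@@](C)([N+](=O)[O-])CO1`, each with a five-membered ring, and there the reaction energy in electronic energy between the separate, relaxed molecules of the two sides at ωB97M-V/def2-TZVP//B3LYP-D3(BJ)/def2-SVP in the gas phase for the ethyl member, -33.6 kcal/mol, and that for the cyclopropyl member, -34.6 kcal/mol, are about the same. One more comparison of the barriers closes these notes. The barrier in electronic energy above the separated molecules at B3LYP-D3(BJ)/def2-SVP in the gas phase for the ethyl member, 0.7 kcal/mol, is lower than that for the cyclopropyl member, 3.0 kcal/mol.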